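`FC(F)(F)[C:3]([CH:8]=[CH2:4])=[CH2:9].C[C:6]([N+](=O)[O-])=[CH2:7]`

Let us start with the bonds. Two new bonds have to be made, C4-C6 and C9-C7, and nothing is broken outright. On the board we have the diene `FC(F)(F)[C:3]([CH:8]=[CH2:4])=[CH2:9]` and its partner `C[C:6]([N+](=O)[O-])=[CH2:7]`. C4 and C9 are the two methylene ends of the diene; C3 carries the trifluoromethyl group and C8 carries a hydrogen. In the alkene, C6 holds both the methyl group and the nitro group, and C7 is a plain methylene end.

We follow the drawn lines through. C4-C8 drops to a single bond. C3-C9 drops to a single bond. C6-C7 drops to a single bond. In the middle of the diene, C8-C3 rises to a double bond. What we draw on the right is a cyclohexene, `C[C@:6]1([N+](=O)[O-])[CH2:4][CH:8]=[C:3](C(F)(F)F)[CH2:9][CH2:7]1`, with a carbon at C6 that bears four different groups.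

At the saddle point the reacting atoms form a ring of six atoms, and the arrangement located is the endo one.

Now the questions. How high is this saddle point above the two molecules we started from? How does the number read when the energy is taken at another level on these structures? Before any energy goes on the board we fix our convention: what follows is electronic energy at B3LYP-D3(BJ)/def2-SVP in the gas phase wherever nothing else is named, with each barrier counted from the separated molecules.

On its own structures the calculation gives an 8.9 kcal/mol barrier in electronic energy above the separated molecules at B3LYP-D3(BJ)/def2-SVP in the gas phase. Across the whole step we write down a reaction energy in electronic energy between the separate, relaxed molecules of the two sides at B3LYP-D3(BJ)/def2-SVP in the gas phase that comes to -51.9 kcal/mol.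

We go through the other levels by name, beginning with the pair that share a functional. We note an 11.5 kcal/mol barrier in electronic energy above the separated molecules at M06-2X/6-31G(d)//B3LYP-D3(BJ)/def2-SVP in the gas phase. As for the shift, going from B3LYP-D3(BJ)/def2-SVP to M06-2X/6-31G(d)//B3LYP-D3(BJ)/def2-SVP, in electronic energy in the gas phase, raises the barrier, counted from the separated molecules, by 2.6 kcal/mol.

Next in that pair comes a 15.7 kcal/mol barrier in electronic energy above the separated molecules at M06-2X/def2-TZVP//B3LYP-D3(BJ)/def2-SVP in the gas phase. Here going from B3LYP-D3(BJ)/def2-SVP to M06-2X/def2-TZVP//B3LYP-D3(BJ)/def2-SVP, in electronic energy in the gas phase, raises the barrier, counted from the separated molecules, by 6.8 kcal/mol.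

We keep that triple-zeta basis set and change the functional, which puts an 11.2 kcal/mol barrier in electronic energy above the separated molecules at PBE0-D3(BJ)/def2-TZVP//B3LYP-D3(BJ)/def2-SVP in the gas phase on the board. Against the geometry's own level, going from B3LYP-D3(BJ)/def2-SVP to PBE0-D3(BJ)/def2-TZVP//B3LYP-D3(BJ)/def2-SVP, in electronic energy in the gas phase, raises the barrier, counted from the separated molecules, by 2.3 kcal/mol.

One level is left, and for it we write a 16.6 kcal/mol barrier in electronic energy above the separated molecules at ωB97M-V/def2-TZVP//B3LYP-D3(BJ)/def2-SVP in the gas phase. For this one, going from B3LYP-D3(BJ)/def2-SVP to ωB97M-V/def2-TZVP//B3LYP-D3(BJ)/def2-SVP, in electronic energy in the gas phase, raises the barrier, counted from the separated molecules, by 7.7 kcal/mol.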